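`Cc1ccc([N:4]=[N+:3]=[N-:7])cc1.C[C:6]1=[CH:8]C1>>Cc1ccc([N:4]2[N:3]=[N:7][C@H:8]3C[C@@:6]23C)cc1`

`CC[N:4]=[N+:3]=[N-:7].C[C:6]1=[CH:8]C1>>CC[N:4]1[N:3]=[N:7][C@@H:8]2C[C@:6]12C`

One class holds both reactions shown: taken from left to right as drawn, either one is a 1,3-dipolar cycloaddition of an azide to an alkene.

One group separates the two drawings: the 4-methylphenyl member has a 4-methylphenyl group on N4, and the ethyl member has an ethyl group there. On the left-hand side of each reaction stand two molecules. One is an azide, its nitrogen chain running N4, N3, N7, with a plus charge on N3 and a minus charge on N7. The other is a three-membered carbon ring that holds the double bond C6-C8 and a methyl group on C6. On the right-hand side of each stands one molecule with no formal charges. It has two bonds that the left-hand side lacks: N4-C6 forms and N7-C8 forms. These close a five-membered ring of N4, N3, N7, C8 and C6, which shares C6-C8 with the three-membered ring. N4-N3 drops to a single bond, and C6-C8 drops to a single bond. The changed group sits directly on N4, an atom whose bonds change, on both sides: on the left on the end nitrogen of the azide, on the right on the ring nitrogen bonded to C6.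

In the solvent model no structure is relaxed again: reactants and products stand as optimised in the gas phase; lower means more negative or less positive, and a lower member is named only where the two differ by more than 1.0 kcal/mol; what is compared throughout is the electronic reaction energy at B3LYP-D3(BJ)/def2-SVP; right-hand side less left-hand side, taken between the separate, relaxed molecules of the two sides: that is either member's reaction energy. For the reaction energy in the gas phase the calculation returns -50.9 kcal/mol for the 4-methylphenyl member and -52.4 kcal/mol for the ethyl member; the difference comes to 1.5 kcal/mol, and the lower value belongs to the ethyl member. In a conductor-like polarizable continuum model of toluene the 4-methylphenyl member shows a reaction energy of -52.1 kcal/mol, the ethyl member one of -53.6 kcal/mol, so that the ethyl member lies 1.5 kcal/mol lower. The difference, the ethyl member's reaction energy less the 4-methylphenyl member's, is itself a reaction energy: that of a formal exchange, the ethyl member's reaction run forwards and the 4-methylphenyl member's run backwards. Putting the conductor-like model of toluene in place of the gas phase shifts the 4-methylphenyl member's reaction energy by -1.2 kcal/mol and the ethyl member's by -1.2 kcal/mol; the difference is -1.5 kcal/mol both times: unchanged to the tenth. The count for this class covers 837 pairs built from 758 reactions: the median sizes are 0.5 kcal/mol for the shift of a reaction energy and 0.3 kcal/mol for the change of a difference; in eight pairs out of ten the change stays at 0.7 kcal/mol or less; a lower member is named in the gas phase in 574 pairs; in the conductor-like model of toluene that member stays lower in 541, gives way in none, and the call is too close in 33; the pairs counted for the class include this pair. If a pair is a new one of this class, the difference in the conductor-like model of toluene can be put equal to the one in the gas phase, a rule that is off by 0.7 kcal/mol or less eight times out of ten; of the 574 ranked pairs the ranking survives in 541; single reaction energies are shifted more, but less than twice as much: 0.5 kcal/mol against 0.3 kcal/mol in the median; agreement between the two settings is counted; the accuracy of the continuum model is a separate matter. The rule holds exactly here: the difference is the same to the tenth at both settings; the ranking is the same both times: the ethyl member lies lower in the gas phase and in the conductor-like model of toluene.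

How often such an estimate holds was counted on some computed cases of the class; for further cases it may hold less often.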